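Before any calculation, what could a forecaster see? The structures, the bonds that change, the level and the medium would be in view, and no energy or length of the calculation would be.

The step as drawn runs `C[C:3](=[O:5])[O:6][CH2:8][CH2:1]c1cccc(Cl)c1>>C[C:3]([OH:5])=[O:6].Clc1cccc([CH:1]=[CH2:8])c1`.

As drawn, from left to right, this step is an ester pyrolysis (syn elimination of an acid from a carboxylic or carbonic ester).

What can be read from that drawing alone? On the left, C3 carries a methyl group, the carbonyl oxygen O5 and the ester oxygen O6. O6 is joined to the methylene carbon C8, and C8 is joined to C1, which bears H1 and a meta-chlorophenyl ring. On the right, the former H1 sits on O5 in the acid, and C1 and C8 make up the vinyl end of the styrene. H1-O5 forms, while H1-C1 and C8-O6 break. C1-C8 rises to a double bond, O6-C3 rises to a double bond, and C3-O5 drops to a single bond. The reacting atoms C3, O5, H1, C1, C8 and O6 form a ring of six atoms at the transition state.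

The rest of a forecast has to come from reasoning. The forecaster reasoned that the aryl ring on C1 would ease the step by carrying a partial positive charge and the incipient double bond, but it was mistaken about the charge, which in an ester pyrolysis builds on the carbon that loses the oxygen, here C8. On that mistaken premise, it thought that the meta chlorine would work slightly against this easing. The forecaster argued that the gas phase would offer no catalyst or solvent to assist the proton transfer, and it judged the barrier from these three considerations. The forecaster expected C8-O6 to be strongly stretched at the saddle point. It pictured the hydrogen transfer as roughly midway, with H1-C1 stretched to suit. The forecaster concluded that the transition state should be central, resembling neither the reactant nor the product.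

Each of those claims needs testing. What lies between the two ends of the path? The path has a single stage. The saddle point has a single imaginary frequency of 1601i cm-1. What moves in that mode? Of the stretching of the three forming and breaking bonds in the imaginary mode, H1-C1 makes up 51%; of the stretching of the three forming and breaking bonds in the imaginary mode, H1-O5 makes up 48%; of the stretching of the three forming and breaking bonds in the imaginary mode, C8-O6 makes up 1%.

A height means nothing until its terms are fixed. In what comes now, the level is ωB97M-V/def2-TZVP//B3LYP-D3(BJ)/def2-SVP in the gas phase and the energies are given in free energy (harmonic, 1 M), unless something else is named; a barrier is counted from the minimum at the reactant end of the path. How high, then, is the saddle point above the ester? The barrier in free energy (harmonic, 1 M) above the minimum at the reactant end of the path in the gas phase, always with the saddle point and the minima on both sides as optimised at B3LYP-D3(BJ)/def2-SVP, comes to 40.4 kcal/mol at B3LYP-D3(BJ)/def2-SVP, 44.2 kcal/mol at B3LYP/6-31G(d), 40.0 kcal/mol at B3LYP-D3(BJ)/def2-TZVP, 44.3 kcal/mol at ωB97X-D/def2-TZVP and 44.3 kcal/mol at ωB97M-V/def2-TZVP. The blind forecast of 42.0 kcal/mol for the barrier in free energy (harmonic, 1 M) above the minimum at the reactant end of the path at ωB97M-V/def2-TZVP//B3LYP-D3(BJ)/def2-SVP in the gas phase lies 2.3 kcal/mol under the calculated value. The step as a whole carries a reaction energy in free energy (harmonic, 1 M) between the minima at the two ends of the path at ωB97M-V/def2-TZVP//B3LYP-D3(BJ)/def2-SVP in the gas phase that comes to 7.0 kcal/mol.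

The geometry comes next. How far has the hydrogen moved off C1? Starting from H1-C1 measuring 1.10 Å at the reactant end of the path, the optimised structure arrives at H1-C1 measuring 1.39 Å at the transition state. The forecast of 1.36 Å for H1-C1 is 0.03 Å shorter than the calculated value and counts as a hit. On the receiving side, the saddle point has H1-O5 measuring 1.23 Å, set against H1-O5 measuring 0.98 Å at the product end of the path. And what of the carbon-oxygen bond? The ester begins with C8-O6 measuring 1.44 Å at the reactant end of the path, and the saddle point has C8-O6 measuring 1.88 Å at the transition state. The forecast of 2.02 Å for C8-O6 is 0.14 Å longer than the calculated value and counts as a hit.

Distances are one measure, and electrons give another. The bond orders are of Wiberg's kind, in the IAO basis and the charges are IAO charges, at B3LYP-D3(BJ)/def2-SVP. For the three bonds drawn as forming or breaking, the calculation has an H1-O5 bond order of 0.42 at the transition state, an H1-C1 bond order of 0.40 and a C8-O6 bond order of 0.46. The other bonds of the ring stand at a C1-C8 bond order of 1.30, an O6-C3 bond order of 1.44 and a C3-O5 bond order of 1.41.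

Does charge move as well? The migrating hydrogen is H1 with a charge of 0.15 e at the reactant end of the path, and then H1 with a charge of 0.29 e at the transition state. The departing oxygen is O6 with a charge of -0.35 e at the reactant end of the path, and then O6 with a charge of -0.42 e at the transition state.

One question remains: where on the path does the saddle point stand? H1-O5 stands at 52% of its change in bond order, H1-C1 stands at 58% of its change in bond order and C8-O6 stands at 50% of its change in bond order. The three forming and breaking bonds have made 53% of their change in bond order on average, with a synchronicity of 0.96 at the transition state. The blind forecast that the transition state would be central holds: the saddle point is central.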